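`Br[C:3]([CH:1]=[CH2:5])=[CH2:6].CC[CH:4]=[O:8]>>CC[C@@H:4]1[CH2:5][CH:1]=[C:3](Br)[CH2:6][O:8]1`

`Br[C:3]([CH:1]=[CH2:5])=[CH2:6].C1CC1[CH:4]=[O:8]>>Br[C:3]1=[CH:1][CH2:5][C@H:4](C2CC2)[O:8][CH2:6]1`

One class holds both reactions shown: taken from left to right as drawn, either one is a hetero-Diels-Alder reaction of a diene with a heterodienophile.

Same in both reactions: the diene on the left-hand side, with bromine on C3, a C5-C1 double bond, a C3-C6 double bond and the single bond C1-C3 between them. Its partner on the left is an aldehyde, with a C4-O8 double bond. The right-hand side of each reaction is one molecule, a ring of six atoms running C4, C5, C1, C3, C6, O8 and back to C4. New on the right in both: C5-C4 forms, and C6-O8 forms, so two new bonds close the ring. The left-hand double bonds are gone: C5-C1 drops to a single bond, C3-C6 drops to a single bond, and C4-O8 drops to a single bond. C1-C3 rises to a double bond, with bromine on C3.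

The one changed group sits on C4: an ethyl group in the ethyl member, a cyclopropyl group in the cyclopropyl member. On the left, that puts it directly on the aldehyde carbon. On the right, it stands on the ring carbon C4, an atom whose bonds change, bonded to both C5 and O8.

Both reaction energies are defined alike: the difference between the separate, relaxed molecules of the two sides, with the left-hand side subtracted; a difference of 1.0 kcal/mol or less is too close to call; above that, the lower reaction energy is the more negative or less positive one; the four numbers rest on the structures optimised at B3LYP-D3(BJ)/def2-SVP; neither the kind of energy nor the medium changes: each number is an electronic reaction energy in the gas phase.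

The ethyl member's reaction energy at B3LYP/def2-SVP amounts to -21.9 kcal/mol, the cyclopropyl member's to -18.8 kcal/mol; the difference comes to 3.1 kcal/mol, and the lower value belongs to the ethyl member.

At B3LYP-D3(BJ)/def2-SVP, -27.3 kcal/mol is computed as the reaction energy of the ethyl member, -24.2 kcal/mol as that of the cyclopropyl member: a difference of 3.1 kcal/mol, and the ethyl member lies lower.

The difference, the cyclopropyl member's reaction energy less the ethyl member's, is what a formal exchange would cost or give: the cyclopropyl member's reaction forwards together with the ethyl member's backwards.

On going from B3LYP/def2-SVP to B3LYP-D3(BJ)/def2-SVP the reaction energy of the ethyl member shifts by -5.4 kcal/mol, the one of the cyclopropyl member by -5.4 kcal/mol: the difference stays at +3.1 kcal/mol, the same to the tenth.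

From 1,358 reactions of this class 1,499 pairs were formed and counted: a reaction energy shifts by 6.8 kcal/mol in the median, a difference by 0.4 kcal/mol (sizes only); eight in ten differences change by 1.3 kcal/mol at most; 1,148 pairs can be ranked at B3LYP/def2-SVP, and at B3LYP-D3(BJ)/def2-SVP the ranking is unchanged in 1,013, reversed in 6 and lost, as too close, in 129; the pairs counted for the class include this pair.

If a further pair from the class is to be judged, the difference at B3LYP/def2-SVP is kept as the estimate at B3LYP-D3(BJ)/def2-SVP, with 1.3 kcal/mol either way covering eight cases out of ten; the ranking is kept in 1,013 of 1,148 ranked pairs; for a single reaction energy the median shift is 6.8 kcal/mol: at least twice a difference's 0.4 kcal/mol; agreement between the two settings is counted; the accuracy of either level is a separate matter.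

The rule holds exactly here: the difference is the same to the tenth at both settings; the ranking is the same both times: the ethyl member lies lower at B3LYP/def2-SVP and at B3LYP-D3(BJ)/def2-SVP.

How often such an estimate holds was counted on some computed cases of the class; for further cases it may hold less often.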